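Let us begin with what the two paths share: the same two starting molecules. You have the dipole `[CH:9]#[N+:1][S-:5]` and the imine `C/[CH:7]=[N:8]/c1ccc(Cl)cc1`. Read the dipole from end to end: C9 carries one hydrogen and a triple bond to N1, N1 bears the formal positive charge, and S5 bears the formal negative charge. In the imine, C7 carries a methyl group and a double bond to N8, and N8 carries the chlorinated benzene ring. What has to happen to get a ring from these? Each end of the dipole has to bond to one atom of the imine double bond. On both paths two bonds form, C9-N1 drops to a double bond, and C7-N8 drops to a single bond. Each product is a five-membered ring.

Where, then, is the fork? It lies in which end of the dipole meets which imine atom. Here is one way round: `[CH:9]#[N+:1][S-:5].C/[CH:7]=[N:8]/c1ccc(Cl)cc1>>C[C@H:7]1[CH:9]=[N:1][S:5][N:8]1c1ccc(Cl)cc1`. The carbon to dipole carbon path: this way round is one of two ways in which these two partners could add; calculation alone does not settle which way such partners take in an experiment. Here C9-C7 and S5-N8 form, and the ring you get is `C[C@H]1C=NSN1c1ccc(Cl)cc1`. The other way round is this: `[CH:9]#[N+:1][S-:5].C/[CH:7]=[N:8]/c1ccc(Cl)cc1>>C[C@@H:7]1[S:5][N:1]=[CH:9][N:8]1c1ccc(Cl)cc1`. Now C9-N8 and S5-C7 form, and the ring is `C[C@@H]1SN=CN1c1ccc(Cl)cc1`, with sulfur bonded to the carbon that bears the methyl group.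

That leaves you three questions. How far has each new bond come at each transition state? How high is each barrier? And where does the charge sit at those two transition states?

You need the terms for this: by bond order is meant the Wiberg bond order in the IAO basis, by charge the IAO charge, at B3LYP-D3(BJ)/def2-SVP. Take the carbon to dipole carbon path, which joins carbon to carbon and sulfur to nitrogen. How far have these two bonds come? C9-C7 has covered 41% of the way to its product bond order at the transition state of the carbon to dipole carbon path, and S5-N8 has covered 24% of the way to its product bond order. Which of the two has come further? At the transition state of the carbon to dipole carbon path, C9-C7 is further along than S5-N8. Now the carbon to dipole sulfur path, which joins carbon to nitrogen and sulfur to carbon. Here C9-N8 has covered 29% of the way to its product bond order at the transition state of the carbon to dipole sulfur path, and S5-C7 has covered 20% of the way to its product bond order. Where do the two transition states stand on their paths? The transition state is early in both paths.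

Now to the energies. The level here is ωB97M-V/def2-TZVP//B3LYP-D3(BJ)/def2-SVP in the gas phase and the kind of energy electronic energy, save where another is named; a barrier is measured from the separated molecules. What barrier does each path have? Going from the carbon to dipole carbon path to the carbon to dipole sulfur path lowers the barrier in electronic energy above the separated molecules at ωB97M-V/def2-TZVP//B3LYP-D3(BJ)/def2-SVP in the gas phase by 13.5 kcal/mol, from 16.4 kcal/mol to 2.9 kcal/mol. Between the two, the carbon to dipole sulfur path is favoured over the carbon to dipole carbon path, of the paths computed. The same two transition states also come with a second pair of barriers, and the barrier in electronic energy above the separated molecules at B3LYP-D3(BJ)/def2-SVP in the gas phase on the carbon to dipole sulfur path, -1.1 kcal/mol, is lower than that on the carbon to dipole carbon path, 9.3 kcal/mol. For the two ring products, the reaction energy in electronic energy between the separate, relaxed molecules of the two sides at ωB97M-V/def2-TZVP//B3LYP-D3(BJ)/def2-SVP in the gas phase on the carbon to dipole carbon path, -35.1 kcal/mol, is higher than that on the carbon to dipole sulfur path, -48.4 kcal/mol.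

Back at the transition states, the third question is still open. Start with the imine atoms, which carry a charge of 0.02 e on C7 at the transition state of the carbon to dipole carbon path and a charge of -0.29 e on N8. On the other path the same two atoms carry a charge of 0.06 e on C7 at the transition state of the carbon to dipole sulfur path and a charge of -0.24 e on N8. And the ends of the dipole? At the sulfur end, the charge on S5 at the transition state of the carbon to dipole carbon path, 0.13 e, is more positive than that at the transition state of the carbon to dipole sulfur path, -0.10 e. At the carbon end, the charge on C9 at the transition state of the carbon to dipole sulfur path, 0.01 e, is more positive than that at the transition state of the carbon to dipole carbon path, -0.08 e. Does the charge on C9 at the transition state go along with the barrier in this pair? In this pair the lower barrier in electronic energy above the separated molecules at ωB97M-V/def2-TZVP//B3LYP-D3(BJ)/def2-SVP in the gas phase goes with the more positive charge on C9 at the transition state.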